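Bonds to make and break in `[CH3:6][OH:4].CC(C)(c1ccco1)[CH:7]=[O:9]>>[CH2:6]=[O:4].CC(C)(c1ccco1)[CH2:7][OH:9]`: H6-C7 and H4-O9 have to form, H6-C6 and O4-H4 have to break. The step drawn here, read from left to right, is an uncatalysed transfer of two hydrogens from an alcohol to a carbonyl group.

Left side, molecule by molecule. The alcohol is methanol, `[CH3:6][OH:4]`. Its carbon, C6, carries three hydrogens, H6 among them, and is bonded to O4, and O4 carries H4. The carbonyl partner is an aldehyde, `CC(C)([CH:7]=[O:9])c1ccco1`. Its carbonyl carbon, C7, is double-bonded to O9, carries one hydrogen of its own, and has its remaining bond to a quaternary carbon. That quaternary carbon bears two methyl groups and a furan ring. The furan ring is five-membered with one oxygen in it, and it is attached through the ring carbon next to that oxygen.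

Now what sits at the reacting atoms. C6 has hydrogens and O4 as its neighbours and carries no carbon substituent. C7 has the quaternary carbon right beside it, and the two methyl groups and the furan ring stand on that neighbour, one atom away from C7. O9 is bonded to C7 alone on the left side.

The moves: H6 travels from C6 to C7, and H4 travels from O4 to O9, in the same step. H6-C6 breaks and H6-C7 forms. O4-H4 breaks and H4-O9 forms. C6-O4 rises to a double bond. C7-O9 drops to a single bond.

Right side. Formaldehyde, `[CH2:6]=[O:4]`, is what remains of methanol: C6 keeps two hydrogens and O4 has lost its hydrogen. The aldehyde has become the alcohol `CC(C)([CH2:7][OH:9])c1ccco1`: C7 carries two hydrogens, the former H6 and the one it started with, and O9 carries the former H4. The quaternary carbon, the two methyl groups and the furan ring come through as drawn on the left, and none of their bonds changes. Each side of the arrow holds one alcohol and one carbonyl compound, and all four molecules are neutral.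

Energies are electronic, at B3LYP-D3(BJ)/def2-SVP in the gas phase, counted from the complex of the two partners; how far a bond has come means the share made of its change in Wiberg bond order between the path's two ends. 31.3 kcal/mol up to the saddle point, +7.4 kcal/mol from end to end of the path. The saddle point in numbers: H6-C7 1.33 Å (bond order 0.47), H4-O9 1.18 Å (bond order 0.45), H6-C6 1.35 Å (bond order 0.46) and O4-H4 1.20 Å (bond order 0.42). On the mean the four forming and breaking bonds have come 51% of their way at the saddle point; the 93 steps of its class computed alike show a median of 51%, eight of ten between 48% and 53%: this step lies inside that span. Up to a reaction energy of +5.8 kcal/mol, their median, these steps make up the less uphill half, with saddle points at a median of 50%; the other half at 52%: in this class the bonds have come less far at the saddle points of the less uphill steps; this step is of the more uphill half. Three classes, computed alike and ordered by their median reaction energies, each with that median and, behind it, the median of how far the bonds have come at its saddle points: a 1,3-dipolar cycloaddition of a nitrile oxide to an alkyne, 129 steps: -76.2 kcal/mol, 18%; a transfer of two hydrogens from formic acid to an imine, drawn as one step, 75 steps: -19.4 kcal/mol, 50%; this step's class, 93 steps: +5.8 kcal/mol, 51%. Eight of ten or more of the steps of this step's class keep within 3 points of its median; allow for as much on a next step of the class; less far the less uphill that next step is.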